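`COC(=O)c1ccc([C@H:5]([CH3:6])[O:2][C:8](C)=[O:3])cc1>>COC(=O)c1ccc([CH:5]=[CH2:6])cc1.C[C:8](=[O:2])[OH:3]`

`C[C:8](=[O:3])[O:2][C@H:5](C(F)(F)F)[CH3:6]>>C[C:8]([OH:3])=[O:2].FC(F)(F)[CH:5]=[CH2:6]`

As drawn, from left to right, either reaction is an ester pyrolysis (syn elimination of an acid from a carboxylic or carbonic ester).

The single change between the two structures is the group on C5: a substituted benzene ring in the 4-(methoxycarbonyl)phenyl member, where one ring carbon is joined to C5 and the methoxycarbonyl group stands on the opposite ring carbon, and a carbon bearing three fluorines in the trifluoromethyl member. Each reactant is an acetate ester. Besides that group, C5 carries one hydrogen, the methyl carbon C6 and the oxygen O2; O2 is joined to the carbonyl carbon C8, whose carbonyl oxygen is O3. In both reactions H6 leaves C6 for O3: the H6-C6 bond breaks and the H6-O3 bond forms. The C5-O2 bond breaks in the same step. C6-C5 rises to a double bond, O2-C8 rises to a double bond, and C8-O3 drops to a single bond. The reacting atoms H6, O3, C8, O2, C5 and C6 form a ring of six atoms at the transition state. The varied group stands directly on C5, an atom that loses its bond to O2. The products of each reaction are acetic acid, with the former H6 on O3, and a terminal alkene that keeps the varied group on C5.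

The geometries come from B3LYP-D3(BJ)/def2-SVP for both kinds of energy, the harmonic frequencies from the same level; which barrier is the lower is said only for gaps over 1.0 kcal/mol; for either member a barrier is the height above the reactant at its lowest located minimum; all barriers here come from one level, B3LYP-D3(BJ)/def2-SVP, in the gas phase; zero-point-corrected means that the zero-point energy of the harmonic vibrations is added to the electronic energy.

For the 4-(methoxycarbonyl)phenyl member the barrier in electronic energy is 43.9 kcal/mol, for the trifluoromethyl member it is 50.8 kcal/mol; the gap is 6.9 kcal/mol, and the lower barrier is the 4-(methoxycarbonyl)phenyl member's.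

The 4-(methoxycarbonyl)phenyl member's barrier stands at 39.5 kcal/mol and the trifluoromethyl member's at 46.3 kcal/mol in the zero-point-corrected energy; the gap is 6.8 kcal/mol, and the lower barrier is the 4-(methoxycarbonyl)phenyl member's.

The change from electronic energy to the zero-point-corrected energy moves the 4-(methoxycarbonyl)phenyl member's barrier by -4.4 kcal/mol and the trifluoromethyl member's by -4.5 kcal/mol; with its sign, as the trifluoromethyl member's barrier less the 4-(methoxycarbonyl)phenyl member's, the gap reads +6.9 kcal/mol and then +6.8 kcal/mol: a move of 0.1 kcal/mol.

Taking the counted pairs of the class together, 157 pairs of 169 reactions, a barrier's move has a median size of 4.6 kcal/mol, a gap's move one of 0.2 kcal/mol, and eight of ten gaps move by no more than 0.4 kcal/mol; of the 105 pairs whose gap is called in electronic energy, the order in the zero-point-corrected energy is the same in 102, the reverse in none and too close to call in 3; the count takes in this pair too.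

Turning to a further pair of the class, the gap in the zero-point-corrected energy is estimated as the gap in electronic energy, plus or minus 0.4 kcal/mol in eight cases of ten; against a gap's 0.2 kcal/mol, a barrier's own median move is 4.6 kcal/mol: twice as much or more; these numbers leave aside how near the harmonic treatment comes to the truth.

This pair's own move of the gap, 0.1 kcal/mol, lies within the 0.4 kcal/mol that covers eight cases of ten; and the order stands: the lower barrier is the 4-(methoxycarbonyl)phenyl member's in electronic energy and in the zero-point-corrected energy.

How often such an estimate holds was counted on some computed cases of the class; for further cases it may hold less often.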